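I start with what is drawn. One partner is `C=C[CH:2]=[CH2:9]`, a chain of four carbons with two double bonds. C9 is a terminal methylene end. C2 is its neighbour and carries a vinyl group. The other partner is `[CH3:3][C:5]1=[CH:1]C1`, a ring of three carbons with a double bond inside it. C1 is the ring carbon that bears one hydrogen. C5 is the ring carbon that bears the methyl group. C3 is that methyl carbon, and H3 is one of its hydrogens.

Now the product, `C=C[CH2:2][CH2:9][CH:1]1C[C:5]1=[CH2:3]`. C1-C9 forms and joins the two molecules. H3-C2 forms. C3-H3 breaks. C3-C5 rises to a double bond, which now stands outside the small ring. C5-C1 drops to a single bond. C2-C9 drops to a single bond. The vinyl group on C2 stays as it is. I count the reacting atoms: C1, C5, C3, H3, C2, C9. They close a ring of six atoms at the transition state.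

What would one expect from the drawing alone? The forecaster reasoned that the double bond inside the small ring is high in energy, so the barrier should lie below that of an ordinary reaction of this type between plain alkenes. It reasoned that the four-carbon chain is an unactivated partner and would give up its conjugation, so the barrier should stay short of very low. The forecaster thought the driving force sits in the carbon-carbon bond, so C1-C9 should move ahead of H3-C2. It pictured the hydrogen finishing its shift in a separate second phase, so the path would have two stages through one saddle point. The transition state was expected to be central, neither near the reactants nor near the product.

Now I walk the path. I fix my terms before anything else: by bond order is meant the Wiberg bond order in the IAO basis. I also fix the energies: what follows is electronic energy at B3LYP-D3(BJ)/def2-SVP in the gas phase wherever nothing else is named, with each barrier counted from the complex of the two partners.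

I begin at the reactant end and look at the two contacts across the gap, and at the methyl hydrogen. In the calculation, 3% into the stretch of the path in which the bonds change, the electronic energy at B3LYP-D3(BJ)/def2-SVP in the gas phase stands at 14.1 kcal/mol above the complex of the two partners; H3-C2 is 2.18 Å long (bond order 0.03), C1-C9 is 2.38 Å long (0.09), C3-H3 is 1.11 Å long (0.89).

Where is the top? According to the calculation, the transition state lies at 47% of the stretch of the path in which the bonds change. On its character: the blind forecast that the transition state would be central does not hold: judged by how far the bond changes have come, the transition state is early.

How high is it? The path's own summit corresponds to a 27.7 kcal/mol barrier in electronic energy above the complex of the two partners at B3LYP-D3(BJ)/def2-SVP in the gas phase. A single-point energy on the same geometry yields a 36.1 kcal/mol barrier in electronic energy above the complex of the two partners at ωB97M-V/def2-TZVP//B3LYP-D3(BJ)/def2-SVP in the gas phase. The blind forecast of 22.0 kcal/mol for the barrier in electronic energy above the complex of the two partners at B3LYP-D3(BJ)/def2-SVP in the gas phase came out 5.7 kcal/mol too low.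

Next I go past the top and watch H3 between its two carbons. Computed there, 75% into the stretch of the path in which the bonds change, the electronic energy at B3LYP-D3(BJ)/def2-SVP in the gas phase stands at 13.4 kcal/mol above the complex of the two partners; H3-C2 is 1.36 Å long (bond order 0.61), C1-C9 is 1.68 Å long (0.88), C3-H3 is 1.50 Å long (0.29).

Which of the new bonds moves when? Turning to the sequence, the blind forecast that C1-C9 would change before H3-C2 along the path holds: along the path H3-C2 lags behind C1-C9. As for the form of the whole path, the forecast that the path would run in two stages does not hold: along the path the bonds change in one stage.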